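Methyl groups sit on both reacting carbons, and two methoxymethoxy groups sit on the reacting boron, in `C[C:4]#[C:5]C.COCO[BH:8]OCOC>>COCO[B:8](OCOC)/[C:4](C)=[CH:5]/C`. As drawn, from left to right, this step is a hydroboration of an alkyne by a free monomeric borane, boron and hydrogen adding to one side over four centres. The alkyne `C[C:4]#[C:5]C` is a chain of four carbons with the triple bond C4-C5 at its centre, and each end of that bond carries one methyl group. The borane `COCO[BH:8]OCOC` has three substituents on B8: the hydrogen H8 and two oxygen atoms, each of them part of a methoxymethoxy group. B8 carries no formal charge. Two molecules stand on the left of the arrow and one on the right. The product `C/[CH:5]=[C:4](\C)[B:8](OCOC)OCOC` is an alkene with a boron substituent: C4 carries B8 and a methyl group, and C5 carries the former H8 and a methyl group. The new bonds on the product side are C4-B8 and C5-H8. B8-H8 is gone, H8 having passed from B8 to C5. C4-C5 is drawn triple in the alkyne and double in the product. C4 and C5 each have two neighbours in the alkyne and three in the product. As drawn, B8 and H8 lie on one side of the double bond, and the two methyl groups lie on the other. Attachment of boron at C5 in place of C4 draws the same molecule. Reaction energies are differences between the separate, relaxed molecules of the two sides; the comparison is of electronic energies in the gas phase; the two levels differ in how the energy is computed, not in the structures: the geometries are those of B3LYP-D3(BJ)/def2-SVP. This step's reaction energy is -45.0 kcal/mol at B3LYP-D3(BJ)/def2-SVP and -39.5 kcal/mol at B3LYP-D3(BJ)/def2-TZVP: a shift of +5.5 kcal/mol. For this class (155 counted steps), the median shift is +4.6 kcal/mol and eight of ten fall between +4.1 kcal/mol and +5.4 kcal/mol; this step is among those counted and lies over that span. Given a further step of the class, the class's rule gives that step's reaction energy at B3LYP-D3(BJ)/def2-TZVP as the one at B3LYP-D3(BJ)/def2-SVP plus 4.6 kcal/mol, allowing 0.8 kcal/mol, as far as that span reaches from the median; what the margin covers is the shift's spread among the counted steps, not the error of either level. For this step the rule yields -45.0 kcal/mol plus 4.6 kcal/mol, that is -40.4 kcal/mol; the calculation at B3LYP-D3(BJ)/def2-TZVP has -39.5 kcal/mol; the difference, 0.9 kcal/mol, is outside the margin; taken over unchanged, the value at B3LYP-D3(BJ)/def2-SVP would lie 5.5 kcal/mol from the one at B3LYP-D3(BJ)/def2-TZVP.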